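In `C[C:9]1(C)[O:6][CH:1]=[C:2]1c1cc(F)cc(F)c1>>C[C:9](C)=[C:2](c1cc(F)cc(F)c1)[CH:1]=[O:6]` one bond has to break, O6-C9, and none is drawn as new. O6-C1 rises to a double bond. C2-C9 rises to a double bond as well, and C1-C2 drops to a single bond. What does that do to the molecule? The four-membered ring opens, and the oxygen ends up as a carbonyl oxygen.

Now the one change. Here C2 carries a 3,5-difluorophenyl group; swap that group for trifluoroacetyl and you have `C[C:9]1(C)[O:6][CH:1]=[C:2]1C(=O)C(F)(F)F`, and the rest of the molecule stays as it was. Where does the group sit? C2 is a ring atom bonded directly to C9, the carbon whose bond to O6 breaks. The group stands next to the breaking bond, on the atom where C1-C2 and C2-C9 both change in order.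

Three questions are open. How high is the barrier for each member? How far has O6-C9 gone at each transition state? What charge sits on C9, the carbon beside the group?

Start with the barrier. Barriers are counted from the reactant at its lowest located minimum; unless something else is named they are given in electronic energy, in the gas phase, at ωB97M-V/def2-TZVP//B3LYP-D3(BJ)/def2-SVP. For this pair of reactions, from the trifluoroacetyl member to the 3,5-difluorophenyl member the barrier in electronic energy above the reactant at its lowest located minimum at ωB97M-V/def2-TZVP//B3LYP-D3(BJ)/def2-SVP in the gas phase goes up by 5.4 kcal/mol, from 22.4 kcal/mol to 27.8 kcal/mol. Beside that stands a second comparison: the barrier in electronic energy above the reactant at its lowest located minimum at B3LYP-D3(BJ)/def2-SVP in the gas phase for the 3,5-difluorophenyl member, 24.2 kcal/mol, is higher than that for the trifluoroacetyl member, 18.9 kcal/mol.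

Next, the two transition states, taken in the same terms. Charges are IAO charges and bond orders are Wiberg bond orders in the IAO basis, at B3LYP-D3(BJ)/def2-SVP. How far has O6-C9 gone in each, and what charge sits on O6, its partner in that bond? In the calculation, the two members are about the same in the share of its change in bond order that O6-C9 has made and the charge on O6, all at the transition state. For where the step ends, the reaction energy in electronic energy between the reactant and the product, each at its lowest located minimum at ωB97M-V/def2-TZVP//B3LYP-D3(BJ)/def2-SVP in the gas phase for the 3,5-difluorophenyl member, -16.0 kcal/mol, is lower than that for the trifluoroacetyl member, -10.4 kcal/mol.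

Back to C9, the carbon beside the group. In the optimised structures, the charge on C9 at the transition state of the trifluoroacetyl member, 0.32 e, is more positive than that at the transition state of the 3,5-difluorophenyl member, 0.27 e. Does the charge on C9 go along with the barrier in this pair? In this pair the lower barrier in electronic energy above the reactant at its lowest located minimum at ωB97M-V/def2-TZVP//B3LYP-D3(BJ)/def2-SVP in the gas phase goes with the more positive charge on C9 at the transition state.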